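Look at `Fc1ccccc1[CH2:3][OH:6].CC(C)[CH:4]=[O:7]>>Fc1ccccc1[CH:3]=[O:6].CC(C)[CH2:4][OH:7]`: you have two bonds to make, H3-C4 and H6-O7, and two to break, H3-C3 and O6-H6. Who are the partners? On the left stands the alcohol `[OH:6][CH2:3]c1ccccc1F`, with its hydroxyl group on the benzylic carbon C3, and beside it the aldehyde `CC(C)[CH:4]=[O:7]`, whose carbonyl carbon is C4. Where does H3 go? It starts on C3 and ends on C4, passing from the carbon of one partner to the carbon of the other. And H6? It starts on O6 and ends on O7, passing from oxygen to oxygen.

Now count the hydrogens on each atom. C3 carries two hydrogens on the left and one on the right, while C4 carries one on the left and two on the right. O6 carries H6 on the left and no hydrogen on the right, while O7 carries no hydrogen on the left and the former H6 on the right. What happens to the two carbon-oxygen bonds? C3-O6 is a single bond on the left and rises to a double bond on the right. C4-O7 is a double bond on the left and drops to a single bond on the right.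

So what do you get? On the right stand the aldehyde `[O:6]=[CH:3]c1ccccc1F` and the alcohol `CC(C)[CH2:4][OH:7]`. The alcohol has become an aldehyde, the aldehyde has become an alcohol, and each side holds one of each. Which groups stay out of it? The fluorine stands on the ring carbon next to the one that bears C3, and the isopropyl group stands on C4; no bond at either group changes. All four species are neutral as drawn, and the carbon skeletons of both partners stay intact from left to right.

Each number in a solvent rests on single points at the gas-phase geometries, in electronic energy at B3LYP-D3(BJ)/def2-SVP, and is set against the gas phase; the barrier is counted from the complex of the two partners; up to 0.5 kcal/mol counts as about the same. For this saddle point the calculation gives a barrier of 27.7 kcal/mol in the gas phase. For acetonitrile, the conductor-like model raises the barrier by 0.3 kcal/mol; SMD lowers it by 0.2 kcal/mol: both count as about the same as in the gas phase. For toluene, the conductor-like model raises the barrier by 0.2 kcal/mol; SMD lowers it by 0.2 kcal/mol: both count as about the same as in the gas phase. Between the two solvents in the conductor-like model the barrier differs by 0.1 kcal/mol, which counts as about the same. Charges are IAO charges. The named atoms are C3 and O6 of the alcohol, C4 and O7 of the aldehyde, and the two hydrogens H3 and H6; at them H3-C3 and O6-H6 break, H3-C4 and H6-O7 form, C3-O6 rises to a double bond and C4-O7 drops to a single bond. The named atoms bear about as much charge, whatever its sign, at the transition state as at the reactant end of the path. Take 100 steps computed alike whose named atoms bear about as much charge, signs aside, at the transition state: acetonitrile in the conductor-like model lowers the barrier in 47 of them, leaves it about the same in 35 and raises it in 18; this step is among the 35 with about the same barrier; in SMD acetonitrile leaves this step's barrier about the same.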